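`C[C:2](C)=[S+:7][O-:5].C[C:4]#[C:9]C(F)F`

Two methyl groups sit on C2 of the sulfine `C[C:2](C)=[S+:7][O-:5]`. C2 is doubly bonded to S7, and S7 carries O5; S7 bears a formal positive charge and O5 a formal negative one. In the alkyne `C[C:4]#[C:9]C(F)F`, C4 bears a methyl group, C9 bears a difluoromethyl group, and these two carbons share the triple bond. The reaction as drawn is `C[C:2](C)=[S+:7][O-:5].C[C:4]#[C:9]C(F)F>>C[C:2]1(C)[S:7][O:5][C:4](C)=[C:9]1C(F)F`. The step drawn here, read from left to right, is a 1,3-dipolar cycloaddition of a sulfine (a thiocarbonyl oxide) to an alkyne.

Which bonds are new? C2-C9 forms between the sulfine carbon and the alkyne carbon with the difluoromethyl group. O5-C4 forms between the oxygen and the alkyne carbon with the methyl group.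

Which drawn bonds change their order? C2-S7 drops to a single bond, and C4-C9 drops to a double bond. The formal charges on S7 and O5 are absent from the product.

What does the product contain that the two partners lack? It has a five-membered ring of C2, S7, O5, C4 and C9. C2 now has four single bonds, to its two methyl groups, S7 and C9, and O5 now links S7 to C4.

Both barriers are electronic energies in the gas phase, counted from the complex of the two partners, on geometries from B3LYP-D3(BJ)/def2-SVP. Between B3LYP/def2-SVP and B3LYP-D3(BJ)/def2-SVP this step's barrier moves by -3.3 kcal/mol: from 24.6 kcal/mol to 21.3 kcal/mol. Over 50 steps of the class, computed alike, that change has a median of -2.9 kcal/mol; its middle eight tenths run from -4.0 kcal/mol to -1.4 kcal/mol: this step lies inside that span. The barrier at B3LYP-D3(BJ)/def2-SVP of a next step computed alike is estimated by its barrier at B3LYP/def2-SVP with the class's median added, give or take 1.5 kcal/mol: eight of ten or more of the counted steps lay inside. This step itself: 24.6 kcal/mol at B3LYP/def2-SVP against 21.3 kcal/mol at B3LYP-D3(BJ)/def2-SVP, 3.3 kcal/mol apart; with the median added 21.7 kcal/mol, 0.4 kcal/mol apart: within the allowance. This step is itself among the 50 steps counted.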